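Here is my structure: `Cc1cc(O)c(C)c2c1CC[C@@H]([C@@H:3](C)[C:5]([NH:1][c:6]1nccc(C)c1[N+](=O)[O-])=[O:2])C2` The geometries and energies are those of a neural network potential, OrbMol v2. I start at the far end, on the benzene ring. It carries two methyl groups and a hydroxyl group. That ring is fused to a saturated six-membered ring. One carbon of the saturated ring holds the side chain, and I follow it to C3. C3 bears a methyl group and is bonded to C5. C5 is the carbonyl carbon, with O2 on it. Then I reach C5-N1. N1 bears H1 and C6. C6 sits in a pyridine ring, bonded to the ring nitrogen. On its other side is a carbon with a nitro group, and a methyl group sits on the carbon after that. The motion is a turn around the bond from carbon to nitrogen of an N-aryl amide. The drawing leaves me with questions. What stands beside O2 at each end? How far does each torsion travel? Does C5-N1 stretch at the top? Does N1 fold? Does the carbonyl change? Does the pyridine ring stay still? What does the crossing cost? Where does the end lie? I take the shape first. The side of O2 is held by H1 in the form it leaves and by C6 in the form it reaches. The torsion angle O2-C5-N1-H1 runs from about -5° through 108° at the saddle point to about 160°. The dihedral angle O2-C5-N1-C6 is about 175° in the form it leaves, -89° in the transition state and about 10° in the form it reaches. C5-N1 goes from 1.40 Å in the form it leaves to 1.45 Å at the saddle and to 1.39 Å in the form it reaches. The angle sum at N1 reads about 360° at the saddle, against 360° in the form it leaves and 355° in the form it reaches. Just one of the two ways over the top was followed. C5-O2 reads 1.19 Å at the saddle, against 1.21 Å in the form it leaves and 1.21 Å in the form it reaches. C5-C3 is 1.51 Å in the form it leaves, 1.51 Å at the saddle point and 1.52 Å in the form it reaches. The group joined through N1-C6 turns as well. Now I turn to the energies. The measure is gas-phase electronic energy, from the first minimum. The crossing costs an 8.9 kcal/mol barrier. The path was traced from one initial conformer. The end lies at 0.6 kcal/mol against the start, which counts as level. OrbMol v2 was built to copy ωB97M-V in def2-TZVPD.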